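`CO/[CH:9]=[CH:8]/[CH:3]=[CH:7]/C.FC(F)[CH:5]=[O:1]>>CO[C@H:9]1[CH:8]=[CH:3][C@@H:7](C)[C@@H:5](C(F)F)[O:1]1`

`CC(=O)O/[CH:9]=[CH:8]/[CH:3]=[CH:7]/C.FC(F)[CH:5]=[O:1]>>CC(=O)O[C@H:9]1[CH:8]=[CH:3][C@@H:7](C)[C@@H:5](C(F)F)[O:1]1`

The two reactions shown share their class: either one, taken from left to right as drawn, is a hetero-Diels-Alder reaction of a diene with a heterodienophile.

Both members start from the same aldehyde and from a chain with the same four labelled carbons, and both end in the same ring skeleton. On the left-hand side of each reaction stand two separate molecules. One is the aldehyde, with its carbonyl between C5 and O1 and a difluoromethyl group on C5. The other is the open chain, with double bonds at C9-C8 and C3-C7 and a methyl group on C7. On the right-hand side stands one molecule, built on a six-membered ring of O1, C5, C7, C3, C8 and C9. Two bonds form, C7-C5 and C9-O1, and they close that ring. No bond is lost outright. C5-O1, C7-C3 and C8-C9 each drop to a single bond, and C3-C8 rises to a double bond. One group is changed: methoxy in the methoxy member, acetoxy in the acetoxy member. On the left-hand side it is bonded through its oxygen to C9, the end of the chain and an atom whose bonds change. On the right-hand side it stands on that same atom, now a ring carbon, next to the ring oxygen O1.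

Only the level changes; the reaction energies stay electronic and in the gas phase; the structures of reactants and products were optimised once, at B3LYP-D3(BJ)/def2-SVP, and both levels use them; one definition serves both members: right-hand side less left-hand side, taken between the separate, relaxed molecules of the two sides; which member has the lower, that is the more negative, reaction energy is said only for differences above 1.0 kcal/mol.

At B3LYP/def2-SVP, -25.4 kcal/mol is computed as the reaction energy of the methoxy member, -25.5 kcal/mol as that of the acetoxy member: too close to call, the difference being 0.1 kcal/mol.

The methoxy member has a reaction energy of -33.9 kcal/mol at B3LYP-D3(BJ)/def2-SVP, the acetoxy member one of -35.1 kcal/mol; the two differ by 1.2 kcal/mol, with the acetoxy member the lower.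

Run the acetoxy member's reaction forwards and the methoxy member's backwards, on paper: the energy of that exchange is the acetoxy member's reaction energy less the methoxy member's.

The shifts from B3LYP/def2-SVP to B3LYP-D3(BJ)/def2-SVP are -8.5 kcal/mol (the methoxy member) and -9.6 kcal/mol (the acetoxy member); the difference reads -0.1 kcal/mol at B3LYP/def2-SVP and -1.2 kcal/mol at B3LYP-D3(BJ)/def2-SVP and so changes by 1.1 kcal/mol.

For 1,499 counted pairs from 1,358 reactions of the class, the median shift of a reaction energy is 6.8 kcal/mol in size, the median change of a difference 0.4 kcal/mol; eight in ten differences change by 1.3 kcal/mol or less; 1,148 pairs can be ranked at B3LYP/def2-SVP, and at B3LYP-D3(BJ)/def2-SVP the ranking is unchanged in 1,013, reversed in 6 and lost, as too close, in 129; this pair was itself counted for the class.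

Given a further pair from this class, the difference at B3LYP/def2-SVP serves as the estimate at B3LYP-D3(BJ)/def2-SVP, to within 1.3 kcal/mol eight times out of ten; of the 1,148 ranked pairs the ranking survives in 1,013; a difference changes by 0.4 kcal/mol in the median, a reaction energy on its own shifts by 6.8 kcal/mol: at least twice as much; whether either level is right in itself, these counts do not say.

Held against that rule, this pair's difference changes by 1.1 kcal/mol, within the rule's 1.3 kcal/mol; and a ranking is possible at B3LYP-D3(BJ)/def2-SVP (the acetoxy member lower) but not at B3LYP/def2-SVP.

How often such an estimate holds was counted on some computed cases of the class; for further cases it may hold less often.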